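`C[C:2]1=[C:5](c2cccnc2)[N:3](C)[C:9](=[O:1])[C:8]1=O`

Groups first. The reactant is a five-membered ring. N3 carries a methyl group, C5 next to it carries a pyridyl ring, and C2 carries a methyl group. C9 and C8 are neighbouring ring carbonyl carbons, with O1 on C9. The step as drawn: `C[C:2]1=[C:5](c2cccnc2)[N:3](C)[C:9](=[O:1])[C:8]1=O>>C[C:2](/[C:5](c1cccnc1)=[N:3]/C)=[C:8]=O.[C-:9]#[O+:1]`.

The step drawn here, read from left to right, is a loss of carbon monoxide from a pyrrole-2,3-dione to an imidoylketene.

N3-C9 and C9-C8 break, so C9 leaves with O1 as carbon monoxide. N3-C5 rises to a double bond, and C8-C2 rises to a double bond. C2-C5 drops to a single bond, and C9-O1 rises to a triple bond.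

From these structures the forecaster reasoned that the C9-C8 bond would be weak to begin with. The forecaster expected both oxygens to polarise that bond. It reasoned that the N3-C9 bond would be stronger and would cost the most. The forecaster argued that the methyl on N3 would help push C9 out. The pyridyl ring on C5 and the methyl on C2 should stabilise the imine and the ketene as they develop. On top of this the forecaster guessed a value for the barrier. For the reaction energy the forecaster reasoned that two ring bonds would be traded for a ketene double bond and a stronger carbon-oxygen bond. It expected the products to lie above the reactant in electronic energy.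

For the energies, barriers are counted from the reactant at its lowest located minimum; unless something else is named they are given in electronic energy, in the gas phase, at ωB97M-V/def2-TZVP//B3LYP-D3(BJ)/def2-SVP. The calculation gives a barrier in electronic energy above the reactant at its lowest located minimum at ωB97M-V/def2-TZVP//B3LYP-D3(BJ)/def2-SVP in the gas phase that comes to 47.7 kcal/mol. The blind forecast of 36.0 kcal/mol for the barrier in electronic energy above the reactant at its lowest located minimum at ωB97M-V/def2-TZVP//B3LYP-D3(BJ)/def2-SVP in the gas phase came out 11.7 kcal/mol too low.

Now the ladder of energy kinds. Zero-point energy is the next rung, with a barrier in electronic energy with zero-point energy above the reactant at its lowest located minimum at ωB97M-V/def2-TZVP//B3LYP-D3(BJ)/def2-SVP in the gas phase that comes to 44.2 kcal/mol. Enthalpy comes next, as a barrier in enthalpy above the reactant at its lowest located minimum at ωB97M-V/def2-TZVP//B3LYP-D3(BJ)/def2-SVP in the gas phase that comes to 45.0 kcal/mol.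

The free energy of activation is the free energy of the saddle point minus that of the reactant, and it is the quantity that goes into the rate constant. The harmonic treatment yields a barrier in free energy (harmonic, 1 atm) above the reactant at its lowest located minimum at ωB97M-V/def2-TZVP//B3LYP-D3(BJ)/def2-SVP in the gas phase that comes to 42.7 kcal/mol. Switching the standard state brings a barrier in free energy (harmonic, 1 M) above the reactant at its lowest located minimum at ωB97M-V/def2-TZVP//B3LYP-D3(BJ)/def2-SVP in the gas phase that comes to 42.7 kcal/mol. Treating the low modes differently leads to a barrier in free energy (low modes after Grimme, 1 atm) above the reactant at its lowest located minimum at ωB97M-V/def2-TZVP//B3LYP-D3(BJ)/def2-SVP in the gas phase that comes to 43.3 kcal/mol. The last rung is a barrier in free energy (low modes after Grimme, 1 M) above the reactant at its lowest located minimum at ωB97M-V/def2-TZVP//B3LYP-D3(BJ)/def2-SVP in the gas phase that comes to 43.3 kcal/mol.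

One more question is where the count starts. Counted along the path itself, the step shows a barrier in electronic energy above the minimum at the reactant end of the path at ωB97M-V/def2-TZVP//B3LYP-D3(BJ)/def2-SVP in the gas phase that comes to 47.7 kcal/mol.

Now where the step leads. The step has a reaction energy in electronic energy between the minima at the two ends of the path at B3LYP-D3(BJ)/def2-SVP in the gas phase that comes to 41.4 kcal/mol. The path shows a reaction energy in electronic energy between the minima at the two ends of the path at ωB97M-V/def2-TZVP//B3LYP-D3(BJ)/def2-SVP in the gas phase that comes to 32.3 kcal/mol. The calculation reports a reaction energy in electronic energy between the separate, relaxed molecules of the two sides at ωB97M-V/def2-TZVP//B3LYP-D3(BJ)/def2-SVP in the gas phase that comes to 32.0 kcal/mol. The blind forecast of 8.0 kcal/mol for the reaction energy in electronic energy between the separate, relaxed molecules of the two sides at ωB97M-V/def2-TZVP//B3LYP-D3(BJ)/def2-SVP in the gas phase came out 24.0 kcal/mol too low.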